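Bonds to keep track of in `Brc1ccc([C:2](/[CH:4]=[CH:9]\[CH:5]=[CH2:7])=[CH2:6])cc1>>Brc1ccc([C:2]2=[CH:4][CH:9]=[CH:5][CH2:7][CH2:6]2)cc1`: C7-C6 is the new bond, C5-C9 rises to a double bond, C4-C2 rises to a double bond, C7-C5 drops to a single bond, C9-C4 drops to a single bond, and C2-C6 drops to a single bond. As drawn, from left to right, this step is a 6 pi electrocyclic ring closure.

Reactant, for later me: `[CH2:7]=[CH:5]/[CH:9]=[CH:4]\[C:2](=[CH2:6])c1ccc(Br)cc1` is an open chain of six carbons, running C6, C2, C4, C9, C5, C7. Three double bonds alternate with two single bonds along that chain. As drawn, C2-C6, C9-C4 and C7-C5 are the double bonds, while C4-C2 and C5-C9 are the single ones. The middle double bond, C9-C4, is drawn cis, with C2 and C5 on the same side of it.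

Now what sits on the reacting atoms. C6 and C7 are the two chain ends, and each is a bare methylene with two hydrogens and no substituent. C4, C9 and C5 carry one hydrogen each. C2 is the one chain carbon with no hydrogen: besides C4 and C6, it bears a para-bromophenyl group. So the aryl group stands on the atom right next to the end C6, whereas the neighbour of the other end, C7, is C5, with its single hydrogen. The bromine sits across the benzene ring from the point where that ring joins C2.

Product: `Brc1ccc([C:2]2=[CH:4][CH:9]=[CH:5][CH2:7][CH2:6]2)cc1` is an aryl-substituted cyclohexadiene, with one six-membered carbocycle in addition to the benzene ring. Going round the new ring gives C2, C4, C9, C5, C7, C6 and back to C2, and C7-C6 is the bond that closes it. Its two double bonds are C4-C2 and C5-C9, joined through the single bond C9-C4. C6 and C7 are now neighbouring ring methylenes. The aryl group is still on C2, which is now a ring alkene carbon.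

Bookkeeping: three double bonds on the left, two on the right, and one new carbon-carbon single bond. Nothing is marked as breaking, and no hydrogen moves. The benzene ring and its bromine appear unchanged on both sides.

At B3LYP-D3(BJ)/def2-SVP in the gas phase: electronic energies, counted from the minimum at the reactant end of the path; a bond's progress is the share made of its change in Wiberg bond order between the path's two ends. 18.6 kcal/mol up to the saddle point, -27.0 kcal/mol from end to end of the path. The saddle point has C7-C6 at 2.27 Å (bond order 0.42). At the saddle point the forming bond has come 41% of its way; its class, 174 steps computed alike, has a median of 40%, with eight of ten from 37% to 41%: this step lies at the upper edge of that span. Halved at the median of their reaction energies, -22.7 kcal/mol, these steps show a median of 41% at the saddle points of the more downhill half and of 39% in the other half: in this class the two halves do not part clearly; this step is of the more downhill half. Taken class by class, 87 classes computed alike: the classes' saddle points lie at a median of 27% in the third with the most downhill median reaction energies (-107.9 kcal/mol to -31.5 kcal/mol), 39% in the middle third, 51% in the third at the uphill end (-9.5 kcal/mol to +39.7 kcal/mol); this step's class, at -22.7 kcal/mol, belongs to the middle third; for related steps textbooks know this direction, the more downhill the earlier the saddle point, as the Hammond postulate.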